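`C[Si](C)(C)[N:2]=[N+:5]=[N-:6].C[C:7]#[C:9]Br`

Note to self, start with the ring: at the saddle point the reacting atoms N2, N5, N6, C7 and C9 form a ring of five atoms. The step as drawn is `C[Si](C)(C)[N:2]=[N+:5]=[N-:6].C[C:7]#[C:9]Br>>C[Si](C)(C)[n:2]1[n:5][n:6][c:7](C)[c:9]1Br`. As drawn, from left to right, this step is a 1,3-dipolar cycloaddition of an azide to an alkyne.

On the left of the plus sign stands trimethylsilyl azide. A silicon atom carries three methyl groups and one nitrogen, N2. From N2 the azide chain runs on through N5 to N6, drawn with two double bonds, N2-N5 and N5-N6. The formal charges sit on the chain: plus on the middle atom N5, minus on the terminal atom N6, and none on N2. On the right stands a bromoalkyne, propyne with bromine on its alkyne end. C7 and C9 are joined by the triple bond; C7 carries the methyl group and C9 carries the bromine. Neither alkyne carbon has a hydrogen.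

Two bonds form, each between the two molecules. N2-C9 joins the silicon-bearing nitrogen to the bromine-bearing carbon. N6-C7 joins the terminal nitrogen to the methyl-bearing carbon. No bond breaks as drawn, and no atom leaves: the product holds every atom of both molecules. N2-N5, N5-N6 and C7-C9 keep their atoms and end up as ring bonds.

New in the product is a five-membered triazole ring, closed by N2-C9 and N6-C7, with no formal charges left. N2 now bears the silicon, C9 the bromine and C7 the methyl group, while N5 and N6 carry no substituent.

Both barriers count from the separated molecules, at B3LYP-D3(BJ)/def2-SVP, with geometries and harmonic frequencies of that level, as ideal gases at 298.15 K and 1 atm each; in this class two molecules meet at the saddle point. Added here are the changes in zero-point energy and thermal enthalpy and the entropy term, which is minus the temperature times the change in entropy. In electronic energy 17.2 kcal/mol, in free energy 29.2 kcal/mol: this reaction's correction comes to +12.0 kcal/mol. The entropy term alone comes to +11.7 kcal/mol: at the saddle point two molecules move as one unit, and free motion has turned into vibration. 132 reactions counted for the class: a median correction of +12.4 kcal/mol, four in five between +11.5 kcal/mol and +14.1 kcal/mol; here it lies inside that range. Adding 12.4 kcal/mol to the electronic barrier of each of these reactions gave the one in free energy to within 1.7 kcal/mol in at least four cases in five: the margin to keep. Here: 17.2 kcal/mol plus 12.4 kcal/mol makes 29.6 kcal/mol, against 29.2 kcal/mol computed: 0.4 kcal/mol apart, inside the margin.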